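Question: for the ring closure of `[H]/[N:7]=[CH:6]\[C:2](C)=[C:3](\C)[N:4]=[CH2:8]` to `C=[N+]1[C-](C)[C@@]2(C)N[C@@H]12`, how does the computed barrier depend on the level at which the energy is evaluated?

Answer. Two bonds have to be made and none has to be broken. C2-N7 forms, and C6-N4 forms. With its atom labels the reaction is `[H]/[N:7]=[CH:6]\[C:2](C)=[C:3](\C)[N:4]=[CH2:8]>>C[C-:3]1[N+:4](=[CH2:8])[C@@H:6]2[NH:7][C@@:2]21C`. In the reactant, N7 is the imine nitrogen that carries a hydrogen and is doubly bonded to C6. C6 is joined to C2, and C2 is doubly bonded to C3. C3 carries N4, which in turn is doubly bonded to the methylene carbon C8. C2 and C3 bear one methyl group each.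

The bond from N7 to C2 gives a three-membered ring of C2, C6 and N7. The bond from N4 to C6 gives a four-membered ring of C2, C3, N4 and C6. The two rings share the edge between C2 and C6, so the product is bicyclic. C6-N7 drops to a single bond, and C3-C2 drops to a single bond. As drawn, the product has a negative formal charge on C3 and a positive one on N4, which stays doubly bonded to C8.

The saddle point and the minima on both sides of it were optimised at B3LYP-D3(BJ)/def2-SVP in the gas phase; each of the other two levels is a single-point energy on those structures. Two things are open. What does each change of level do to the barrier? How high is the barrier at each level?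

One convention comes ahead of the energies: unless something else is named, an energy here is an electronic energy at B3LYP-D3(BJ)/def2-SVP in the gas phase, and a barrier is counted from the minimum at the reactant end of the path.

The shifts are taken one level after the other. In the calculation, going from B3LYP-D3(BJ)/def2-SVP to M06-2X/def2-TZVP//B3LYP-D3(BJ)/def2-SVP, in electronic energy in the gas phase, raises the barrier, counted from the minimum at the reactant end of the path, by 1.7 kcal/mol. For the remaining level, going from B3LYP-D3(BJ)/def2-SVP to ωB97M-V/def2-TZVP//B3LYP-D3(BJ)/def2-SVP, in electronic energy in the gas phase, raises the barrier, counted from the minimum at the reactant end of the path, by 1.8 kcal/mol.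

Now the barriers themselves, in the same order of levels: keeping the structures of the saddle point and of the minima on both sides as B3LYP-D3(BJ)/def2-SVP gave them, the barrier in electronic energy above the minimum at the reactant end of the path in the gas phase is 67.9 kcal/mol at B3LYP-D3(BJ)/def2-SVP, 69.6 kcal/mol at M06-2X/def2-TZVP and 69.7 kcal/mol at ωB97M-V/def2-TZVP.

The reaction energies belong to the same three levels. The geometry's own level has a reaction energy in electronic energy between the minima at the two ends of the path at B3LYP-D3(BJ)/def2-SVP in the gas phase that comes to 57.6 kcal/mol. Next comes a reaction energy in electronic energy between the minima at the two ends of the path at M06-2X/def2-TZVP//B3LYP-D3(BJ)/def2-SVP in the gas phase that comes to 55.3 kcal/mol. The remaining single point yields a reaction energy in electronic energy between the minima at the two ends of the path at ωB97M-V/def2-TZVP//B3LYP-D3(BJ)/def2-SVP in the gas phase that comes to 56.9 kcal/mol.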